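Two bonds have to form in `C[Si](C)(C)[N:9]=[N+:8]=[N-:7].C/[CH:1]=[CH:4]\C=O>>C[Si](C)(C)[N:9]1[N:8]=[N:7][C@@H:4](C=O)[C@H:1]1C`: N9-C1 and N7-C4. C1-C4 drops to a single bond, and N9-N8 drops to a single bond as well. The chain N9, N8, N7 closes with C1 and C4 into the ring of the product `C[C@@H:1]1[C@H:4](C=O)[N:7]=[N:8][N:9]1[Si](C)(C)C`. C1 carries a methyl group and C4 the carbonyl group.

That drawing holds the trimethylsilyl member. The 4-methoxyphenyl member starts from `COc1ccc([N:9]=[N+:8]=[N-:7])cc1` and the same `C/C=C\C=O`. One group differs, and it stands directly on N9, an atom of a forming bond. N7, the other nitrogen with a new bond, sits at the opposite end of the chain. What does this swap do to the barrier? Does it reach both new bonds at the transition state, or one of them? And where does each step end?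

A barrier needs a convention: the level is ωB97M-V/def2-TZVP//B3LYP-D3(BJ)/def2-SVP in the gas phase, the energies are given in electronic energy and a barrier is counted from the separated molecules, unless something else is named. In the calculation, from the trimethylsilyl member to the 4-methoxyphenyl member the barrier in electronic energy above the separated molecules at ωB97M-V/def2-TZVP//B3LYP-D3(BJ)/def2-SVP in the gas phase goes down by 3.2 kcal/mol, from 18.9 kcal/mol to 15.7 kcal/mol.

Next comes the geometry of the two transition states. The group stands on N9. The bond to inspect is N9-C1. How long is it in each member? N9-C1 at the transition state of the trimethylsilyl member, 1.98 Å, is shorter than that bond at the transition state of the 4-methoxyphenyl member, 2.06 Å. How much of the bond's change has happened by then? Here a measure has to be named: bond orders are Wiberg bond orders in the IAO basis, at B3LYP-D3(BJ)/def2-SVP. On that measure, the share of its change in bond order that N9-C1 has made at the transition state of the 4-methoxyphenyl member, 40%, is smaller than that at the transition state of the trimethylsilyl member, 47%.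

Now the opposite end of the nitrogen chain: does N7-C4 differ between the members? The two members are about the same in the N7-C4 distance and the share of its change in bond order that N7-C4 has made, all at the transition state. Inside each member, how do the two new distances stand against each other? N7-C4 at the transition state of the trimethylsilyl member, 2.21 Å, is longer than N9-C1, 1.98 Å. N7-C4 at the transition state of the 4-methoxyphenyl member, 2.19 Å, is longer than N9-C1, 2.06 Å.

Where each step ends still has to be known. The reaction energy in electronic energy between the separate, relaxed molecules of the two sides at ωB97M-V/def2-TZVP//B3LYP-D3(BJ)/def2-SVP in the gas phase for the 4-methoxyphenyl member, -27.5 kcal/mol, is lower than that for the trimethylsilyl member, -21.6 kcal/mol.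

A careful reader also asks for a second pair of barriers. The barrier in electronic energy above the separated molecules at B3LYP-D3(BJ)/def2-SVP in the gas phase for the trimethylsilyl member, 13.8 kcal/mol, is higher than that for the 4-methoxyphenyl member, 10.6 kcal/mol.

Does the N9-C1 distance at the transition state go along with the barrier here?

In this pair the lower barrier in electronic energy above the separated molecules at ωB97M-V/def2-TZVP//B3LYP-D3(BJ)/def2-SVP in the gas phase goes with the longer N9-C1 distance at the transition state.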